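`c1cc([C@@H:2]([F:8])[CH2:7][SiH3:9])ccn1>>[F:8][SiH3:9].c1cc([CH:2]=[CH2:7])ccn1`

`CC(C)(C)[C@@H:2]([F:8])[CH2:7][SiH3:9]>>CC(C)(C)[CH:2]=[CH2:7].[F:8][SiH3:9]`

Taken from left to right as drawn, each of the two reactions is a four-centre beta-elimination of a 2-substituted ethylsilane.

The 4-pyridyl member and the tert-butyl member share one two-carbon chain: C2 carries the fluorine atom F8, and the neighbouring methylene carbon C7 carries the silyl group, whose silicon atom is Si9. The left-hand side of each reaction is a single molecule, in which C2 is a stereocentre bearing one hydrogen, F8, C7 and the varied group. The right-hand side of each reaction consists of two separate molecules: fluorosilane, made up of F8, Si9 and three hydrogens, and an alkene built on C2 and C7. The right-hand side has one new bond, Si9-F8, which forms. C2-F8 breaks, and Si9-C7 breaks. C7-C2 rises to a double bond. The one group that is changed is the substituent on C2. In the 4-pyridyl member it is a six-membered pyridine ring, joined through the ring carbon opposite the nitrogen atom; in the tert-butyl member it is a quaternary carbon bearing three methyl groups. On both sides of each reaction this group sits on C2 itself, one of the atoms whose bonds change, next to C7.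

Only the level changes; the reaction energies stay electronic and in the gas phase; the same structures, those optimised at B3LYP-D3(BJ)/def2-SVP, are used at both levels; right-hand side less left-hand side, taken between the separate, relaxed molecules of the two sides: that is either member's reaction energy; lower means more negative or less positive, and a lower member is named only where the two differ by more than 1.0 kcal/mol. At B3LYP-D3(BJ)/def2-SVP the reaction energy of the 4-pyridyl member is -9.7 kcal/mol and that of the tert-butyl member -4.8 kcal/mol: a difference of 4.9 kcal/mol, and the 4-pyridyl member lies lower. For the reaction energy at ωB97M-V/def2-TZVP the calculation returns -15.0 kcal/mol for the 4-pyridyl member and -11.4 kcal/mol for the tert-butyl member, so that the 4-pyridyl member lies 3.6 kcal/mol lower. The tert-butyl member's reaction energy less the 4-pyridyl member's equals the energy of an exchange on paper, in which the tert-butyl member's reaction runs forwards and the 4-pyridyl member's backwards. On going from B3LYP-D3(BJ)/def2-SVP to ωB97M-V/def2-TZVP the reaction energy of the 4-pyridyl member shifts by -5.3 kcal/mol, the one of the tert-butyl member by -6.6 kcal/mol; the difference was +4.9 kcal/mol and becomes +3.6 kcal/mol: a change of 1.3 kcal/mol. The count for this class covers 188 pairs built from 147 reactions: 0.6 kcal/mol is the median size of a difference's change, 2.7 kcal/mol that of a reaction energy's shift; in eight pairs out of ten the change is 1.6 kcal/mol or less; ranking is possible at B3LYP-D3(BJ)/def2-SVP for 139 pairs: at ωB97M-V/def2-TZVP the ranking comes out the same in 126, opposite in 1, too close to call in 12; this pair is one of the pairs counted for the class. If a pair is a new one of this class, no correction is applied: the difference at B3LYP-D3(BJ)/def2-SVP is taken over at ωB97M-V/def2-TZVP, and eight times out of ten that misses by 1.6 kcal/mol or less; in 126 of the 139 ranked pairs the lower member stays the same; for a single reaction energy the median shift is 2.7 kcal/mol: at least twice a difference's 0.6 kcal/mol; agreement between the two settings is counted; the accuracy of either level is a separate matter. Carried over unchanged, this pair's difference would be off by 1.3 kcal/mol, within the 1.6 kcal/mol allowed; at B3LYP-D3(BJ)/def2-SVP as at ωB97M-V/def2-TZVP, the lower reaction energy belongs to the 4-pyridyl member.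

How often such an estimate holds was counted on some computed cases of the class; for further cases it may hold less often.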